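The forecaster thought at once of a diene folding up into a four-membered ring. The starting material is `C=C(N)C=C(C)C`, labelled `C[C:6](C)=[CH:7][C:1](N)=[CH2:2]`, and the product is `CC1(C)C=C(N)C1`, labelled `C[C:6]1(C)[CH2:2][C:1](N)=[CH:7]1`. C6 carries two methyl groups and C1 carries the amino group. The two ends of the chain are C6 and C2, and C6-C2 forms. As drawn, C1-C2 drops to a single bond, C6-C7 drops to a single bond, and C1-C7 rises to a double bond. The four reacting atoms make up the ring of the product.

How high should the climb be? The forecaster reasoned that the two methyl groups on C6 would stabilize the open diene. It reasoned that the amino group would stay conjugated on both sides of the step, but that the extended conjugation would be lost. The forecaster held that building a four-membered ring would cost energy on top of that, so the closure should run against the energy gradient. The forecaster argued that the reverse opening of such a ring has a barrier of its own, and that the closure should have to pay that barrier plus the energy difference.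

Where should the saddle point lie? The forecaster reasoned that a step which costs energy should have a transition state that looks like the ring. It expected the two ends to be well turned toward each other by then, and it expected the new bond to be already fairly short. The forecaster concluded that the transition state would be late.

Now to the geometry that the calculation gives. The saddle point shows C6-C2 at 2.20 Å at the transition state, against C6-C2 at 1.58 Å at the product end of the path. It carries a single imaginary frequency of 555i cm-1. A word on terms is needed here: by bond order is meant the Wiberg bond order in the IAO basis, by charge the IAO charge. The new bond has a bond order of 0.54 for C6-C2 at the transition state, and C6-C2 stands at 53% of its change in bond order. Around the ring the calculation gives a bond order of 1.29 for C1-C2, a bond order of 1.46 for C1-C7 and a bond order of 1.32 for C6-C7. As for the sequence, along the path the bonds change in one stage. The charges at the two ends can be followed as well. The calculation gives C2 with a charge of -0.40 e at the reactant end of the path and C6 with a charge of 0.05 e. At the top it gives C2 with a charge of -0.36 e at the transition state and C6 with a charge of 0.10 e.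

The energies come next, and a convention goes with them: unless something else is named, an energy here is an electronic energy at B3LYP-D3(BJ)/def2-SVP in the gas phase, and a barrier is counted from the minimum at the reactant end of the path. For the ring closure the calculation gives a reaction energy of 7.8 kcal/mol in electronic energy between the minima at the two ends of the path at B3LYP-D3(BJ)/def2-SVP in the gas phase. With three functionals applied, the same saddle point gives a barrier in electronic energy above the minimum at the reactant end of the path in the gas phase of 46.7 kcal/mol at M06-2X/def2-TZVP, 45.3 kcal/mol at ωB97M-V/def2-TZVP and 44.1 kcal/mol at B3LYP-D3(BJ)/def2-SVP.

That leaves the three guesses to be checked one by one. On the height of the climb: the blind forecast of 42.0 kcal/mol for the barrier in electronic energy above the minimum at the reactant end of the path at B3LYP-D3(BJ)/def2-SVP in the gas phase came out 2.1 kcal/mol too low. On the length of the new bond: the blind forecast of 2.15 Å for C6-C2 at the transition state came out 0.05 Å too short, which counts as a hit. On the place of the saddle point along the path: the blind forecast that the transition state would be late does not hold: the transition state is central.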